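`C=C/[CH:9]=[N+:7](/C)[O-:3].CO[C:6](C)=[CH2:5]>>C=C[C@@H:9]1[N:7](C)[O:3][CH2:5][C@:6]1(C)OC`

`C=C/[CH:9]=[N+:7](/C)[O-:3].C[C:6](C(F)(F)F)=[CH2:5]>>C=C[C@H:9]1[N:7](C)[O:3][CH2:5][C@@:6]1(C)C(F)(F)F`

Read from left to right, both reactions drawn here are of one class: each is a 1,3-dipolar cycloaddition of a nitrone to an alkene.

Same in the methoxy member and the trifluoromethyl member: the nitrone. It has the three-atom unit C9, N7, O3, with a formal plus on N7 and a formal minus on O3. N7 carries a methyl group; C9 carries a hydrogen and a vinyl group. The alkene has the same outline in both: C5 is a terminal methylene, double-bonded to C6, and C6 carries a methyl group. Two bonds form, C9-C6 and O3-C5, joining the two ends of the nitrone to the two alkene carbons. No bond breaks as drawn. C9-N7 drops to a single bond, and so does C6-C5. The product drawing carries no formal charges. What differs is one group, the remaining substituent on C6: methoxy, attached through its oxygen, in the methoxy member; trifluoromethyl, attached through its carbon, in the trifluoromethyl member. It stands directly on C6, one end of the new C9-C6 bond. Each product is a ring of five atoms: O3, N7, C9, C6 and C5. The vinyl group stays on C9, the methyl group stays on N7, and C6 keeps its methyl group and the changed group.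

For either member a barrier is the height above the separated molecules; electronic energy and the gas phase apply to every barrier here; at 1.0 kcal/mol or less a gap counts as too close to call; one set of geometries, from B3LYP-D3(BJ)/def2-SVP, serves both levels. Each member's transition state is the endo one; the exo paths are not compared here. Endo and exo go by the alkene's methyl group here, and not by its trifluoromethyl or ether group.

At B3LYP-D3(BJ)/def2-SVP the calculation gives 21.5 kcal/mol for the methoxy member and 13.3 kcal/mol for the trifluoromethyl member: the two lie 8.2 kcal/mol apart, and the trifluoromethyl member has the lower barrier.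

The methoxy member's barrier stands at 27.7 kcal/mol and the trifluoromethyl member's at 20.4 kcal/mol at B3LYP-D3(BJ)/def2-TZVP; the gap is 7.3 kcal/mol, and the lower barrier is the trifluoromethyl member's.

The change from B3LYP-D3(BJ)/def2-SVP to B3LYP-D3(BJ)/def2-TZVP moves the methoxy member's barrier by +6.2 kcal/mol and the trifluoromethyl member's by +7.1 kcal/mol: the gap (the trifluoromethyl member's barrier less the methoxy member's) goes from -8.2 kcal/mol to -7.3 kcal/mol and so moves by 0.9 kcal/mol.

For the 348 pairs counted in this class, which 443 reactions make up, a barrier's move has a median size of 5.6 kcal/mol, a gap's move one of 0.5 kcal/mol, and eight of ten gaps move by no more than 1.0 kcal/mol; of the 252 pairs with a called gap at B3LYP-D3(BJ)/def2-SVP the order is the same at B3LYP-D3(BJ)/def2-TZVP for 223, the other way round for 2 and too close to call for 27; this pair is one of those counted.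

Turning to a further pair of the class, the gap at B3LYP-D3(BJ)/def2-SVP stands for the gap at B3LYP-D3(BJ)/def2-TZVP, give or take 1.0 kcal/mol in eight cases of ten; a barrier by itself moves by 5.6 kcal/mol in the median, at least twice as far as a gap (0.5 kcal/mol); these numbers are on the change of level alone, not on how true either level is.

For this pair the gap's move is 0.9 kcal/mol: within the 1.0 kcal/mol that covers eight cases of ten; the order of the two holds, with the trifluoromethyl member the lower at B3LYP-D3(BJ)/def2-SVP as at B3LYP-D3(BJ)/def2-TZVP.

How often such an estimate holds was counted on some computed cases of the class; for further cases it may hold less often.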